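Look with me at the structures: `C[C@@H:3]1[C:4](=O)[CH:9]=[C:8]1C1CC1>>C/[CH:3]=[C:8](\C1CC1)[CH:9]=[C:4]=O`. On the left you have a cyclobutenone, a ring of four carbon atoms with a ketone carbonyl and one ring double bond. C3 carries a methyl group and one hydrogen, and it sits next to the carbonyl carbon C4. C8 carries the cyclopropyl group, and its double bond runs to C9, which bears one hydrogen and is joined to C4. What has to happen? Compare the two sides. C4-C3 breaks. C8-C3 rises to a double bond, C9-C8 drops to a single bond, and C4-C9 rises to a double bond, which leaves C4 doubly bonded to both C9 and its oxygen. The step drawn here, read from left to right, is an electrocyclic ring opening of a cyclobutenone to a vinylketene.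

How high is the climb to the saddle point between these two structures? And when somebody quotes you a barrier, from which zero and with which method is it counted? Fix the terms of the count. The setting, unless another is named: electronic energy, ωB97M-V/def2-TZVP//B3LYP-D3(BJ)/def2-SVP, the gas phase; a barrier is measured from the reactant at its lowest located minimum. For this saddle point the calculation finds a barrier of 28.1 kcal/mol in electronic energy above the reactant at its lowest located minimum at ωB97M-V/def2-TZVP//B3LYP-D3(BJ)/def2-SVP in the gas phase.

Is there another place to start from? Yes: the minimum at the reactant end of the path is a starting point of its own. Counted from there, the same saddle point carries a barrier of 27.4 kcal/mol in electronic energy above the minimum at the reactant end of the path at ωB97M-V/def2-TZVP//B3LYP-D3(BJ)/def2-SVP in the gas phase.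

What about the method? Keep the geometries and change only the energy evaluation. Keeping the structures of the saddle point and of the minima on both sides as B3LYP-D3(BJ)/def2-SVP gave them, the barrier in electronic energy above the reactant at its lowest located minimum in the gas phase is 25.4 kcal/mol at B3LYP-D3(BJ)/def2-SVP, 25.9 kcal/mol at B3LYP/6-31G(d), 26.6 kcal/mol at PBE0-D3(BJ)/def2-TZVP and 28.1 kcal/mol at ωB97M-V/def2-TZVP. Now set each against the level of the geometry. In electronic energy in the gas phase, the change from B3LYP-D3(BJ)/def2-SVP to B3LYP/6-31G(d)//B3LYP-D3(BJ)/def2-SVP moves the barrier, counted from the reactant at its lowest located minimum, by 0.5 kcal/mol, which counts as about the same. For the other comparison, in electronic energy in the gas phase, the change from B3LYP-D3(BJ)/def2-SVP to PBE0-D3(BJ)/def2-TZVP//B3LYP-D3(BJ)/def2-SVP raises the barrier, counted from the reactant at its lowest located minimum, by 1.2 kcal/mol.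

Where does the step lead? It leads to the vinylketene `C/C=C(/C=C=O)C1CC1`. The step has a reaction energy of 1.6 kcal/mol in electronic energy between the minima at the two ends of the path at B3LYP-D3(BJ)/def2-SVP in the gas phase. The step also has a reaction energy of 3.4 kcal/mol in electronic energy between the minima at the two ends of the path at ωB97M-V/def2-TZVP//B3LYP-D3(BJ)/def2-SVP in the gas phase.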